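Bonds to make and break in `CC(=O)[C@@H:5]1[O:2][CH:4]=[C:6]1C>>CC(=O)/[CH:5]=[C:6](\C)[CH:4]=[O:2]`, by label: O2-C5, O2-C4, C6-C5 and C4-C6. The step drawn here, read from left to right, is a four-electron ring opening of a 2H-oxete.

Start with the reactant. It holds a four-membered ring of one oxygen and three carbons, and the ring runs O2, C4, C6, C5 and back to O2. O2 is the ring oxygen, bonded to C4 and C5. C4 and C6 carry the ring double bond. C4 bears one hydrogen and C6 bears a methyl group. C5 is the saturated ring carbon: it bears one hydrogen and an acetyl group, and it is drawn as a stereocentre. The acetyl group and the methyl group carry no labels, and no bond of theirs changes between the two drawings. Neither side has a formal charge, and no atom enters or leaves: reactant and product are isomers.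

Now the changes. O2-C5 breaks, and the ring opens there. O2-C4 rises to a double bond. C4-C6 drops to a single bond. C6-C5 rises to a double bond. What is new in the product: an aldehyde group at C4 with O2 as its carbonyl oxygen, and an open-chain alkene between C5 and C6, drawn with the acetyl group on C5 cis to the methyl group on C6. The stereocentre at C5 is gone.

The geometries come from B3LYP-D3(BJ)/def2-SVP; the barriers, electronic energies in the gas phase, count from the reactant at its lowest located minimum. This step's barrier reads 27.0 kcal/mol at B3LYP/def2-SVP and 27.0 kcal/mol at B3LYP-D3(BJ)/def2-SVP, a move by 0.0 kcal/mol. Eight of ten of the 206 steps of its class computed alike show a move between -0.9 kcal/mol and 0.0 kcal/mol, with a median of -0.5 kcal/mol: this step lies at the upper edge of that span. A small median move, -0.5 kcal/mol: on a next step of this class computed alike allow for 0.5 kcal/mol around the barrier at B3LYP/def2-SVP with the median added: so near the sum came to the barrier at B3LYP-D3(BJ)/def2-SVP in eight of ten or more of these steps. For this step too the sum came within the allowance: 26.5 kcal/mol, 0.5 kcal/mol from its barrier at B3LYP-D3(BJ)/def2-SVP.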